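`c1ccc(C2N(c3ccccc3)/C(=[C:1](\[C:4]#N)[C:3](=[O:7])[NH:6][c:2]3ccc(NC(C)=O)cc3)SC=2)cc1`

Beside the bond C3-N6 sit, on the carbon side, the carbonyl oxygen O7 and C1, and on the nitrogen side, H6 and the aromatic carbon C2. The molecule is `c1ccc(C2N(c3ccccc3)/C(=[C:1](\[C:4]#N)[C:3](=[O:7])[NH:6][c:2]3ccc(NC(C)=O)cc3)SC=2)cc1`. The step is a rotation about the bond from carbon to nitrogen in an N-aryl amide. Atom C1 carries a nitrile through C4 and joins by a double bond to a thiazoline ring, whose sulfur stands on the side of C3 and whose nitrogen stands on the side of C4. That ring bears a phenyl group on its nitrogen and another on the adjacent ring carbon. The aromatic ring at C2 holds an acetylamino group at its opposite end. Both geometries and energies rest on OrbMol v2, a neural network potential. The drawing settles the bonds and leaves the path open. Which group passes which on the way round? Does the bond C3-N6 stretch at the top, and does N6 fold out of the plane of its bonds? Does the unit around C1 stay in the carbonyl plane, or does it turn as well? How much does the crossing cost, and where does the second form lie against the first?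

At the outset C2 stands on the side of O7, and at the finish H6 does. The group joined through C2-N6 turns as well. The torsion angle O7-C3-N6-H6 moves from about 175° at the outset to 69° at the top and to about 0° at the finish. The torsion angle O7-C3-N6-C2 is about 5° at the outset, -62° at the top and about -150° at the finish. At the top both groups on N6 lean toward O7, one on each face of the carbonyl plane. The bond at the centre of the motion gives the next reading: C3-N6 is 1.36 Å at the outset, 1.44 Å at the top and 1.38 Å at the finish. At the nitrogen end of that bond, the angle sum at N6 goes from 359° at the outset to about 340° at the top and to 353° at the finish. OrbMol v2 was fitted to ωB97M-V in def2-TZVPD. On the carbon end, the link toward the thiazoline unit gives its own reading: C3-C1 stands at 1.44 Å at the top, against 1.47 Å at the outset and 1.46 Å at the finish. The carbonyl group and the double bond at C1 complete the picture, as at the top the departure from flat about C3-C1 comes to about 5°; it is about 0° at the outset and about 25° at the finish.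

The measure is gas-phase electronic energy, from the starting form, unless said otherwise. Crossing the top takes a barrier of 15.1 kcal/mol in electronic energy. The path started from one starting conformer. With thermal terms added to the same crossing, the profile gives a free energy barrier of 14.7 kcal/mol at 298 K and one atmosphere (Grimme's treatment of low modes). The return from the second minimum to the top costs 11.4 kcal/mol in electronic energy for the reverse step. The second minimum sits 3.7 kcal/mol above the first in electronic energy. In free energy at 298 K, end minus start is 4.2 kcal/mol. Just one of the two ways over the top was calculated.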